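I start with what is drawn. The reactant is `O=[CH:7][C@H:5](O)[C:8](O)=[C:4]=[O:6]`. C4 is the central carbon of a ketene unit, double-bonded to O6 on one side and to C8 on the other. C8 bears a hydroxyl group. Next to it sits C5, a saturated carbon with its own hydroxyl group and one hydrogen. C5 also carries the aldehyde carbon C7.

Now the product, `O=[CH:7][C:4](=[O:6])/[C:8](O)=[CH:5]/O`. The aldehyde carbon C7 is attached to C4, and C5 no longer holds it. So the formyl group has moved along the chain. C7-C4 forms. C5-C7 breaks. C5-C8 rises to a double bond, and C8-C4 drops to a single bond. C4 keeps O6 as a ketone oxygen. I commit to that: a formyl shift from C5 to C4, past C8.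

What does the saddle point look like? C7 must touch both C5 and C4 while C8 links them. At the saddle point C7, C5, C8 and C4 make a ring of four reacting atoms, and O6 stands outside it.

The saddle point and the minima on both sides were optimised at B3LYP-D3(BJ)/def2-SVP. Every other level is a single point on those geometries.

My questions are these. How high is the barrier at the geometry's own level? What does each other level give? How does the reaction energy come out? By how much does each other level shift the barrier?

A convention comes before any energy: unless something else is named, an energy here is an electronic energy at B3LYP-D3(BJ)/def2-SVP in the gas phase, and a barrier is counted from the minimum at the reactant end of the path.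

Barriers now. With the saddle point and the minima on both sides kept as optimised at B3LYP-D3(BJ)/def2-SVP, the barrier in electronic energy above the minimum at the reactant end of the path in the gas phase comes to 45.9 kcal/mol at B3LYP-D3(BJ)/def2-SVP, 45.8 kcal/mol at B3LYP/def2-SVP, 52.0 kcal/mol at M06-2X/def2-TZVP and 51.4 kcal/mol at ωB97M-V/def2-TZVP.

Next the reaction energies, in the same order of levels. At the geometry's own level I find a reaction energy of -27.8 kcal/mol in electronic energy between the minima at the two ends of the path at B3LYP-D3(BJ)/def2-SVP in the gas phase. Leaving out the dispersion term, I get a reaction energy of -27.9 kcal/mol in electronic energy between the minima at the two ends of the path at B3LYP/def2-SVP//B3LYP-D3(BJ)/def2-SVP in the gas phase. Then comes a reaction energy of -23.1 kcal/mol in electronic energy between the minima at the two ends of the path at M06-2X/def2-TZVP//B3LYP-D3(BJ)/def2-SVP in the gas phase. The remaining one is a reaction energy of -22.6 kcal/mol in electronic energy between the minima at the two ends of the path at ωB97M-V/def2-TZVP//B3LYP-D3(BJ)/def2-SVP in the gas phase.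

Now the shifts. On the dispersion term, at B3LYP-D3(BJ)/def2-SVP, in electronic energy, the D3(BJ) dispersion term moves the barrier, counted from the minimum at the reactant end of the path, by 0.0 kcal/mol, which counts as about the same. For the next level, set against B3LYP-D3(BJ)/def2-SVP, M06-2X/def2-TZVP//B3LYP-D3(BJ)/def2-SVP raises the barrier, counted from the minimum at the reactant end of the path, by 6.1 kcal/mol, both in electronic energy in the gas phase. And then, set against B3LYP-D3(BJ)/def2-SVP, ωB97M-V/def2-TZVP//B3LYP-D3(BJ)/def2-SVP raises the barrier, counted from the minimum at the reactant end of the path, by 5.6 kcal/mol, both in electronic energy in the gas phase.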